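`[Cl:7][C:6][Cl:2].c1ccc([C:3]#[C:4]C2OCCO2)cc1`

Two bonds have to be made, C6-C3 and C6-C4, in `[Cl:7][C:6][Cl:2].c1ccc([C:3]#[C:4]C2OCCO2)cc1>>c1ccc([C:3]2=[C:4](C3OCCO3)[C@@:6]2([Cl:7])[Cl:2])cc1`.

The step drawn here, read from left to right, is an addition of a singlet carbene to an alkyne (a cyclopropene forms).

What is the molecule that brings C6? It is the carbene `[Cl:7][C:6][Cl:2]`: a lone carbon, C6, whose only substituents are the two chlorine atoms Cl7 and Cl2. C6 has two bonds on this side, and it is uncharged as drawn.

What does the other molecule offer? It is the alkyne `[C:3](#[C:4]C1OCCO1)c1ccccc1`, with C3 and C4 as its two triple-bonded carbons. C3 carries a phenyl ring. C4 carries a dioxolane ring, attached through the ring carbon that stands between the two oxygen atoms. That ring has five atoms, two of them oxygen. Neither C3 nor C4 bears a hydrogen.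

What has to be broken? No atom leaves either molecule, and every atom of both reactants appears in the one product. The change lies in C3-C4, a triple bond on the left and a double bond on the right.

What is the product? It is the cyclopropene `[Cl:7][C:6]1([Cl:2])[C:3](c2ccccc2)=[C:4]1C1OCCO1`. Its new ring has three atoms. These are C3, C4 and C6, joined by C6-C3 and C6-C4 alongside the double bond C3-C4. C6 now has four single bonds, to C3, C4, Cl7 and Cl2.

Only the level of the energy changes: the geometries are those of B3LYP-D3(BJ)/def2-SVP; the energies are electronic, in the gas phase; each reaction energy is taken between the separate, relaxed molecules of the two sides.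

The reaction energy of this step is -77.3 kcal/mol at B3LYP-D3(BJ)/def2-SVP, -71.3 kcal/mol at ωB97M-V/def2-TZVP: the reaction energy shifts by +6.0 kcal/mol.

For this class (239 counted steps), the median shift is +6.1 kcal/mol and eight of ten fall between +5.0 kcal/mol and +7.3 kcal/mol; this step, one of those counted, lies inside that span.

For a further step of this class, the class's rule gives its reaction energy at ωB97M-V/def2-TZVP as the one at B3LYP-D3(BJ)/def2-SVP plus 6.1 kcal/mol, allowing 1.2 kcal/mol, that span's farthest reach from its median; that margin is on the change of level alone.

For this step the rule yields -77.3 kcal/mol plus 6.1 kcal/mol, that is -71.2 kcal/mol; the calculation at ωB97M-V/def2-TZVP has -71.3 kcal/mol; the difference, 0.1 kcal/mol, is inside the margin.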